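`O=[C:1]=[CH:3]F.CC[CH:5]=[O:8]>>CC[C@@H:5]1[C@H:3](F)[C:1](=O)[O:8]1`

`C[CH:3]=[C:1]=O.CC[CH:5]=[O:8]>>CC[C@@H:5]1[C@H:3](C)[C:1](=O)[O:8]1`

The two reactions shown share their class: either one, taken from left to right as drawn, is a [2+2] cycloaddition of a ketene with a carbonyl compound to a beta-lactone.

Same in both members: the left-hand side holds a ketene and the aldehyde `CC[CH:5]=[O:8]`, whose carbonyl carbon C5 carries an ethyl group and is double-bonded to O8. The ketene's central carbon C1 is double-bonded to C3 and to its own oxygen. The right-hand side is one molecule with a four-membered ring of C1, C3, C5 and O8. Two bonds are new there: C3-C5 forms and C1-O8 forms. C3-C1 drops to a single bond, and C5-O8 drops to a single bond. Now the one change. In the fluoro member, C3 carries a fluorine atom; in the methyl member, C3 carries a methyl group. That group sits directly on C3, an atom whose bonds change, on both sides: on the ketene's terminal carbon on the left, on the ring carbon between C1 and C5 on the right.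

Right-hand side less left-hand side, taken between the separate, relaxed molecules of the two sides: that is either member's reaction energy; the reaction energies compared are electronic ones, for the gas phase; lower means further towards the negative; at 1.0 kcal/mol or less apart, two reaction energies are too close to call; the four numbers rest on the structures optimised at B3LYP-D3(BJ)/def2-SVP.

Taken at B3LYP/def2-SVP, the reaction energy is -40.3 kcal/mol in the fluoro member's case and -27.8 kcal/mol in the methyl member's: the fluoro member is lower in reaction energy by 12.5 kcal/mol.

At B3LYP-D3(BJ)/def2-SVP, -44.2 kcal/mol is computed as the reaction energy of the fluoro member, -32.7 kcal/mol as that of the methyl member: the fluoro member is lower in reaction energy by 11.5 kcal/mol.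

The methyl member's reaction energy less the fluoro member's equals the energy of an exchange on paper, in which the methyl member's reaction runs forwards and the fluoro member's backwards.

From B3LYP/def2-SVP to B3LYP-D3(BJ)/def2-SVP, -3.9 kcal/mol is the shift of the fluoro member's reaction energy and -4.9 kcal/mol that of the methyl member's; that takes the difference from +12.5 kcal/mol to +11.5 kcal/mol: a change of 1.0 kcal/mol.

From 357 reactions of this class 461 pairs were formed and counted: a reaction energy shifts by 5.4 kcal/mol in the median, a difference by 0.9 kcal/mol (sizes only); eight in ten differences change by 1.5 kcal/mol at most; ranking is possible at B3LYP/def2-SVP for 396 pairs: at B3LYP-D3(BJ)/def2-SVP the ranking comes out the same in 379, opposite in none, too close to call in 17; this pair is one of the pairs counted for the class.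

For one more pair from the class, take the difference at B3LYP-D3(BJ)/def2-SVP to be its value at B3LYP/def2-SVP: within 1.5 kcal/mol of that value eight times out of ten; the ranking is kept in 379 of 396 ranked pairs; for a single reaction energy the median shift is 5.4 kcal/mol: at least twice a difference's 0.9 kcal/mol; whether either level is right in itself, these counts do not say.

For this pair the rule is off by 1.0 kcal/mol, a miss within the 1.5 kcal/mol that covers eight pairs in ten; the ranking is the same both times: the fluoro member lies lower at B3LYP/def2-SVP and at B3LYP-D3(BJ)/def2-SVP.

How often such an estimate holds was counted on some computed cases of the class; for further cases it may hold less often.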